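As drawn, `C[C:2](C)=[C:1]=O` carries two methyl groups on C2, and C2 is doubly bonded to the carbonyl carbon C1. In `C[C:6]#[C:9]C#N` the triple bond joins C6, which bears a methyl group, to C9, which bears the cyano group. The two molecules can meet in two orientations, and each gives a ring of four carbon atoms. The names of the paths refer to the two substituents on the triple bond: the methyl group is the lighter one and the cyano group the heavier one. In the lighter-group carbon to carbonyl carbon path, `C[C:2](C)=[C:1]=O.C[C:6]#[C:9]C#N>>C[C:2]1(C)[C:1](=O)[C:6](C)=[C:9]1C#N`, C1-C6 forms and C2-C9 forms, giving `CC1=C(C#N)C(C)(C)C1=O`. In the heavier-group carbon to carbonyl carbon path, `C[C:2](C)=[C:1]=O.C[C:6]#[C:9]C#N>>C[C:2]1(C)[C:1](=O)[C:9](C#N)=[C:6]1C`, C1-C9 forms and C2-C6 forms, giving `C[C:6]1=[C:9](C#N)[C:1](=O)[C:2]1(C)C`. In both paths C2-C1 drops to a single bond and C6-C9 drops to a double bond. The choice of the triple-bond carbon that meets C1 is what separates the two.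

From the structures alone, the forecaster reasoned that the cyano group would deplete its own carbon in the attacking occupied orbital, and that the larger amplitude would lie on C6, but this is a mistaken picture of the polarity, since the cyano group draws π density chiefly from the far carbon. The forecaster thus mistook C6, the electrophilic end of the triple bond, for the better nucleophilic end toward C1. On that mistaken premise, the forecaster argued that C2 would then attack the cyano-bearing C9, and that this polarity would be comfortable. The heavier-group path would ask the supposedly electron-poor C9 to act as the nucleophile, and it would bring the methyl group on C6 into contact with the two methyl groups on C2. The forecaster expected that the lighter-group path would have the lower barrier, and it guessed a figure for the gap.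

Energies are given in electronic energy at ωB97M-V/def2-TZVP//B3LYP-D3(BJ)/def2-SVP in the gas phase, unless something else is named, and a barrier is counted from the separated molecules. As to the order of the two barriers, the blind forecast that the lighter-group carbon to carbonyl carbon path would have the lower barrier holds: the barrier in electronic energy above the separated molecules at ωB97M-V/def2-TZVP//B3LYP-D3(BJ)/def2-SVP in the gas phase on the heavier-group carbon to carbonyl carbon path, 31.7 kcal/mol, is higher than that on the lighter-group carbon to carbonyl carbon path, 30.0 kcal/mol. The blind forecast of 3.0 kcal/mol for the gap by which the lighter-group carbon to carbonyl carbon path would lie below the other, both barriers taken in electronic energy above the separated molecules at ωB97M-V/def2-TZVP//B3LYP-D3(BJ)/def2-SVP in the gas phase, came out 1.3 kcal/mol too large, which counts as a hit.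

The geometry of each saddle point comes next. For the extent of bond change, bond orders are Wiberg bond orders in the IAO basis, at B3LYP-D3(BJ)/def2-SVP. The calculation shows 2.92 Å for C2-C9 and 1.80 Å for C1-C6 at the transition state of the lighter-group carbon to carbonyl carbon path. On average the two forming bonds stand at 32% of their change in bond order. At the transition state of the lighter-group carbon to carbonyl carbon path, C2-C9 is less advanced than C1-C6.

Turning to the other orientation, the optimised structure has 2.72 Å for C2-C6 and 1.76 Å for C1-C9 at the transition state of the heavier-group carbon to carbonyl carbon path. On average the two forming bonds stand at 37% of their change in bond order. C1-C9 is further along than C2-C6 at the transition state of the heavier-group carbon to carbonyl carbon path. The transition state is early in both paths.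

The lighter-group carbon to carbonyl carbon path is favoured over the heavier-group carbon to carbonyl carbon path, of the paths computed. In numbers, the barrier in electronic energy above the separated molecules at ωB97M-V/def2-TZVP//B3LYP-D3(BJ)/def2-SVP in the gas phase of the lighter-group carbon to carbonyl carbon path lies 1.7 kcal/mol below that of the heavier-group carbon to carbonyl carbon path.

How do the two saddle points compare? In the balance of the two forming bonds, the synchronicity at the transition state of the lighter-group carbon to carbonyl carbon path, 0.44, is smaller than that at the transition state of the heavier-group carbon to carbonyl carbon path, 0.54. For their overall progress, the mean share of their change in bond order that the two forming bonds have made at the transition state of the heavier-group carbon to carbonyl carbon path, 37%, and that at the transition state of the lighter-group carbon to carbonyl carbon path, 32%, are about the same. On the product side, the reaction energy in electronic energy between the separate, relaxed molecules of the two sides at ωB97M-V/def2-TZVP//B3LYP-D3(BJ)/def2-SVP in the gas phase on the heavier-group carbon to carbonyl carbon path, -45.0 kcal/mol, and that on the lighter-group carbon to carbonyl carbon path, -44.2 kcal/mol, are about the same. A second pair of barriers stands beside these: the barrier in electronic energy above the separated molecules at B3LYP-D3(BJ)/def2-SVP in the gas phase on the heavier-group carbon to carbonyl carbon path, 26.4 kcal/mol, is higher than that on the lighter-group carbon to carbonyl carbon path, 21.3 kcal/mol.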